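`[F:1][C:4][F:5].CCC[C:6]#[C:8]CC`

Notes to self, reading the drawing. C4 carries two fluorines, F1 and F5, and has no hydrogen and no carbon neighbour. C6 and C8 are the two carbons of a triple bond inside a chain of seven carbons: a propyl group sits on C6, an ethyl group on C8, and neither of these two carbons has a hydrogen. The step as drawn: `[F:1][C:4][F:5].CCC[C:6]#[C:8]CC>>CCC[C:6]1=[C:8](CC)[C@@:4]1([F:1])[F:5]`. As drawn, from left to right, this step is an addition of a singlet carbene to an alkyne (a cyclopropene forms). The left side is two separate molecules, the carbene with C4 at its centre and the alkyne; the right side is one molecule. Two bonds form, C4-C8 and C4-C6, and both start from C4. No drawn bond is gone: C8-C6, triple on the left, is drawn double on the right. C4, C6 and C8 make a three-membered ring, and that double bond lies in it. C4 has four bonds in the product, two to fluorine and two to ring carbons. C6 and C8 each have three neighbours: each other, C4 and one alkyl group. The groups on C6 and C8 differ, so the two doubly bonded ring carbons are distinct atoms as drawn. The energies are electronic, in the gas phase; each reaction energy is taken between the separate, relaxed molecules of the two sides; one set of geometries, optimised at B3LYP-D3(BJ)/def2-SVP, serves both levels. This step's reaction energy reads -57.4 kcal/mol at B3LYP-D3(BJ)/def2-SVP and -51.6 kcal/mol at ωB97M-V/def2-TZVP; the shift is +5.8 kcal/mol. Among the 239 steps counted for this class, shifts run from +5.0 kcal/mol to +7.3 kcal/mol in eight cases of ten, with a median of +6.1 kcal/mol; this step, one of those counted, lies inside that span. For a further step of this class, the class's rule gives that step's reaction energy at ωB97M-V/def2-TZVP as the one at B3LYP-D3(BJ)/def2-SVP plus 6.1 kcal/mol, usually to within 1.2 kcal/mol, as far as that span reaches from the median; that margin is on the change of level alone. For this step the rule yields -57.4 kcal/mol plus 6.1 kcal/mol, that is -51.3 kcal/mol; at ωB97M-V/def2-TZVP the calculation gives -51.6 kcal/mol, 0.3 kcal/mol away, inside the margin.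

How often such an estimate holds was counted on some computed cases of the class; for further cases it may hold less often.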